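`N#CC[N:7]=[N+:4]=[N-:6].CC(=O)O[CH:2]=[C:9](C)C`

Five atoms carry all the change in this step: N7, N4 and N6 of the azide, C2 and C9 of the alkene. At the saddle point these reacting atoms form a ring of five. The azide is `N#CC[N:7]=[N+:4]=[N-:6]`, with a cyanomethyl group on N7 and the open terminus at N6. Its partner is `CC(=O)O[CH:2]=[C:9](C)C`, an enol acetate whose C2 holds the acetoxy group and one hydrogen, while C9 holds two methyl groups.

Reading the drawn structures forward, N7-C2 forms and N6-C9 forms. C2-C9 drops to a single bond, and N7-N4 drops to a single bond as well. The nitrogen that bears the cyanomethyl group ends up next to the carbon that bears the acetoxy group, and N6 ends up on the dimethyl carbon. The product is `CC(=O)O[C@@H]1N(CC#N)N=NC1(C)C`.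

For someone who wants to plan with this, the questions are plain. How high is the climb from the two free molecules to that saddle point? How does the number read when other levels are put on the structures already found? What does the step give back in energy?

One remark on bookkeeping: what follows is electronic energy at B3LYP-D3(BJ)/def2-SVP in the gas phase wherever nothing else is named, with each barrier counted from the separated molecules. The saddle point and the minima on both sides were optimised at that level, and every other level is a single point on those structures.

For the climb at the geometry's own level, the calculation finds an 8.4 kcal/mol barrier in electronic energy above the separated molecules at B3LYP-D3(BJ)/def2-SVP in the gas phase. With the triple-zeta basis set comes a 13.6 kcal/mol barrier in electronic energy above the separated molecules at B3LYP-D3(BJ)/def2-TZVP//B3LYP-D3(BJ)/def2-SVP in the gas phase. The next pair of levels yields a 12.3 kcal/mol barrier in electronic energy above the separated molecules at M06-2X/6-31G(d)//B3LYP-D3(BJ)/def2-SVP in the gas phase and a 13.9 kcal/mol barrier in electronic energy above the separated molecules at M06-2X/6-311+G(d,p)//B3LYP-D3(BJ)/def2-SVP in the gas phase. The last pair yields a 13.3 kcal/mol barrier in electronic energy above the separated molecules at ωB97X-D/def2-SVP//B3LYP-D3(BJ)/def2-SVP in the gas phase and a 14.9 kcal/mol barrier in electronic energy above the separated molecules at ωB97X-D/6-311+G(d,p)//B3LYP-D3(BJ)/def2-SVP in the gas phase.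

Now the energy of the step as a whole. The optimised structures show a -36.3 kcal/mol reaction energy in electronic energy between the separate, relaxed molecules of the two sides at B3LYP-D3(BJ)/def2-SVP in the gas phase. On the same structures stands a -28.6 kcal/mol reaction energy in electronic energy between the separate, relaxed molecules of the two sides at B3LYP-D3(BJ)/def2-TZVP//B3LYP-D3(BJ)/def2-SVP in the gas phase. Then come a -44.3 kcal/mol reaction energy in electronic energy between the separate, relaxed molecules of the two sides at M06-2X/6-31G(d)//B3LYP-D3(BJ)/def2-SVP in the gas phase and a -41.2 kcal/mol reaction energy in electronic energy between the separate, relaxed molecules of the two sides at M06-2X/6-311+G(d,p)//B3LYP-D3(BJ)/def2-SVP in the gas phase. The remaining two entries are a -43.2 kcal/mol reaction energy in electronic energy between the separate, relaxed molecules of the two sides at ωB97X-D/def2-SVP//B3LYP-D3(BJ)/def2-SVP in the gas phase and a -40.1 kcal/mol reaction energy in electronic energy between the separate, relaxed molecules of the two sides at ωB97X-D/6-311+G(d,p)//B3LYP-D3(BJ)/def2-SVP in the gas phase.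

What remains is the shift of each barrier against the geometry's own level, in the same order. Going from B3LYP-D3(BJ)/def2-SVP to B3LYP-D3(BJ)/def2-TZVP//B3LYP-D3(BJ)/def2-SVP, in electronic energy in the gas phase, raises the barrier, counted from the separated molecules, by 5.2 kcal/mol. Going from B3LYP-D3(BJ)/def2-SVP to M06-2X/6-31G(d)//B3LYP-D3(BJ)/def2-SVP, in electronic energy in the gas phase, raises the barrier, counted from the separated molecules, by 3.9 kcal/mol. Going from B3LYP-D3(BJ)/def2-SVP to M06-2X/6-311+G(d,p)//B3LYP-D3(BJ)/def2-SVP, in electronic energy in the gas phase, raises the barrier, counted from the separated molecules, by 5.5 kcal/mol. Going from B3LYP-D3(BJ)/def2-SVP to ωB97X-D/def2-SVP//B3LYP-D3(BJ)/def2-SVP, in electronic energy in the gas phase, raises the barrier, counted from the separated molecules, by 4.9 kcal/mol. Going from B3LYP-D3(BJ)/def2-SVP to ωB97X-D/6-311+G(d,p)//B3LYP-D3(BJ)/def2-SVP, in electronic energy in the gas phase, raises the barrier, counted from the separated molecules, by 6.4 kcal/mol.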